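In `[CH:2]#[CH:6].C1COC([S:9][OH:8])O1>>C1COC([S@:9]([CH:6]=[CH2:2])=[O:8])O1`, the bonds to make are C2-H8 and C6-S9, and the bond to break is O8-H8. The step drawn here, read from left to right, is a syn addition of a sulfenic acid to an alkyne over five centres, giving the vinyl sulfoxide. One partner is ethyne: C2 and C6 each carry one hydrogen and share a triple bond. The other partner has S9 bonded to the hydroxyl group, O8 with H8, and to a carbon of a five-membered dioxolane ring. That ring carbon stands between the two ring oxygens and carries one hydrogen. H8 passes from O8 to C2. C2-C6 is a double bond in the product, with C6 on sulfur. S9 there bears three groups: C6, the ring carbon and O8, now drawn with a double bond to sulfur. The product is drawn with one defined configuration at S9. The zero of every barrier is the separated molecules; the structures are the gas-phase ones throughout, and a solvent model is laid on them in single-point calculations; all barriers rest on electronic energies from B3LYP-D3(BJ)/def2-SVP. The barrier of this step is 8.9 kcal/mol in the gas phase, 10.5 kcal/mol in a conductor-like polarizable continuum model of toluene, a shift of +1.6 kcal/mol with the change of medium. Taking the 338 counted steps of the class together, the same change of medium shifts the barrier by +1.8 kcal/mol in the median, and by +1.4 kcal/mol to +2.1 kcal/mol in eight of ten; this step is one of the counted; it lies within that span. With a further step of the class in view, add 1.8 kcal/mol to the value in the gas phase, and the result estimates that step's barrier in the conductor-like model of toluene, in most cases within 0.4 kcal/mol, the farthest that the span runs from its median; the margin is on the shift alone, not on how true the continuum model is. For the step at hand, 8.9 kcal/mol plus 1.8 kcal/mol gives 10.7 kcal/mol, and the calculation in the conductor-like model of toluene has 10.5 kcal/mol, a distance of 0.2 kcal/mol, inside the margin; the barrier in the gas phase, left as it is, lies 1.6 kcal/mol from the value computed in the conductor-like model of toluene.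

How often such an estimate holds was counted on some computed cases of the class; for further cases it may hold less often.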